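`N#C[C:8](=[CH2:3])[CH-:6][N+:9]#[C:4]C(F)(F)F`

A cyano group sits on C8 and a trifluoromethyl group sits on C4 in the reaction as drawn: `N#C[C:8](=[CH2:3])[CH-:6][N+:9]#[C:4]C(F)(F)F>>N#C[C:8]1=[CH:6][N:9]=[C:4](C(F)(F)F)[CH2:3]1`. Before I trust any number, I want the atoms in order. On the left, C8 also carries a double bond to the methylene end, C3, and a single bond to C6. C6 has one hydrogen and the formal minus charge. Its other neighbour is N9, which has the formal plus charge and a triple bond to C4. The five atoms C3, C8, C6, N9 and C4 make an open chain, with C3 at one end and C4 at the other.

On the right, the chain has closed to a five-membered ring with one nitrogen in it. C4-C3 is the new bond. Nothing breaks as drawn. C8-C3 drops to a single bond, C6-C8 rises to a double bond, and N9 goes from a triple bond to a double bond. C6-N9 is a single line on both sides of the drawing.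

The step drawn here, read from left to right, is a 1,5-electrocyclisation of a C-vinyl nitrile ylide.

The bond orders are of Wiberg's kind, in the IAO basis and the charges are IAO charges, at B3LYP-D3(BJ)/def2-SVP. Now the questions I care about. How close have C3 and C4 come at the saddle point, and how much of the new bond is there? What do the bonds along the chain look like at that moment? Do the charges at the two closing ends shift on the way? How high is the climb, and where does the step end?

The saddle point has C4-C3 measuring 2.46 Å at the transition state, and the finished ring has C4-C3 measuring 1.50 Å at the product end of the path. In bonding terms, C4-C3 has made 24% of its change in bond order at the transition state, with a bond order of 0.31 for C4-C3. Along the chain, the same structure has a bond order of 1.53 for C8-C3, a bond order of 1.25 for C6-C8 and a bond order of 1.45 for C6-N9. Where does that place it between open chain and ring? The saddle point is early, and along the path the bonds change in one stage.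

Next, the two closing ends. The open chain has C4 with a charge of -0.08 e at the reactant end of the path and C3 with a charge of -0.25 e. The saddle point has C4 with a charge of -0.01 e at the transition state and C3 with a charge of -0.27 e.

That leaves the energy, the part that tells me what I am dealing with. Unless the sentence names something else, read every energy as electronic energy at ωB97M-V/def2-TZVP on geometries from B3LYP-D3(BJ)/def2-SVP in the gas phase and every barrier as measured from the minimum at the reactant end of the path. Closing the ring costs an 11.9 kcal/mol barrier at ωB97M-V/def2-TZVP//B3LYP-D3(BJ)/def2-SVP in the gas phase, in electronic energy, above the minimum at the reactant end of the path. The step ends at a -52.8 kcal/mol reaction energy at ωB97M-V/def2-TZVP//B3LYP-D3(BJ)/def2-SVP in the gas phase, in electronic energy, between the minima at the two ends of the path.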